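Start with the bonds, and read them off the drawn step: `C[C@H:8]1[C:3](=O)[CH:4]=[C:7]1OC(F)(F)F>>C/[CH:8]=[C:7](/OC(F)(F)F)[CH:4]=[C:3]=O`. One bond has to break, C3-C8, and no pair of atoms that stood apart ends up bonded. The drawing shows further changes. C3-C4 rises to a double bond, C7-C8 rises to a double bond, and C4-C7 drops to a single bond. As drawn, from left to right, this step is an electrocyclic ring opening of a cyclobutenone to a vinylketene.

What sits on these atoms? C3 carries the carbonyl oxygen, C8 carries a methyl group and a hydrogen, C7 carries the trifluoromethoxy group through its oxygen, and C4 carries a hydrogen. Count the ring of the reactant for yourself: it has four members.

So what do you ask of this step? How stretched is the breaking bond at the saddle point? How far have its neighbours moved by then? What happens to the charge at its two ends? And how high is the climb?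

Take the breaking bond. The optimised reactant has C3-C8 at 1.57 Å at the reactant end of the path. At the saddle point you find C3-C8 at 2.11 Å at the transition state.

Now one definition for what comes next: the charges are IAO charges and the bond orders are of Wiberg's kind, in the IAO basis, at B3LYP-D3(BJ)/def2-SVP. How far has the breaking bond come? C3-C8 stands at 58% of its change in bond order at the transition state, and the saddle point has C3-C8 with a bond order of 0.41. And the neighbours? The same structure holds C3-C4 with a bond order of 1.34, C7-C8 with a bond order of 1.30 and C4-C7 with a bond order of 1.34.

What do the two ends of the breaking bond carry? The calculation places 0.38 e on C3 at the reactant end of the path and 0.41 e on C3 at the transition state. At the other end it places -0.15 e on C8 at the reactant end of the path and -0.22 e on C8 at the transition state.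

Where between reactant and product are we? This is a central transition state. Is there a pause along the way? The path has a single stage.

Now the energy, and a word on terms: unless something else is named, an energy here is an electronic energy at PBE0-D3(BJ)/def2-SVP on geometries from B3LYP-D3(BJ)/def2-SVP in the gas phase and a barrier is counted from the minimum at the reactant end of the path. How high is the climb, then? The calculation gives a barrier of 28.8 kcal/mol above the minimum at the reactant end of the path, in electronic energy at PBE0-D3(BJ)/def2-SVP//B3LYP-D3(BJ)/def2-SVP in the gas phase. And where does the step end? It closes with a 4.4 kcal/mol reaction energy between the minima at the two ends of the path, in electronic energy at PBE0-D3(BJ)/def2-SVP//B3LYP-D3(BJ)/def2-SVP in the gas phase.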